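`CO[C:9]1=[C:4](COC(C)=O)[CH2:1][N:5]=[N:7][CH2:2]1`

Start with what hangs on the ring. A methoxy group sits directly on C9, and an acetoxymethyl group, an ester joined through one methylene carbon, sits on C4. C9 and C4 are the two ends of the ring's carbon-carbon double bond. Next to them stand two plain methylene carbons: C1 is bonded to C4, and C2 is bonded to C9. The methoxy group is therefore one bond away from C2, and the ester arm is one bond away from C1. C1 carries N5, C2 carries N7, and N5 and N7 are joined by a double bond. The ring has six members.

The step as drawn is `CO[C:9]1=[C:4](COC(C)=O)[CH2:1][N:5]=[N:7][CH2:2]1>>CO[C:9]([C:4](COC(C)=O)=[CH2:1])=[CH2:2].[N:5]#[N:7]`. The diene `C=C(COC(C)=O)C(=C)OC` keeps both groups, and the other fragment is dinitrogen, `N#N`.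

The step drawn here, read from left to right, is a retro-Diels-Alder loss of dinitrogen from a 3,6-dihydropyridazine to a diene.

Reading the two sides against each other, C1-N5 and C2-N7 break. C1-C4 rises to a double bond, and so does C9-C2. C4-C9 drops to a single bond, and N7-N5 rises to a triple bond.

The forecaster reasoned that the step should pass through a single transition state. Both carbon-nitrogen bonds would lengthen in that one stage. The forecaster judged the acetoxymethyl group on C4 to be weakly withdrawing and the methoxy group on C9 to be a strong donor. It reasoned that the methoxy group should raise the electron density at C2 and that C2-N7 should stretch sooner than C1-N5 as a result. It pictured an uneven path with no distinct intermediate. The forecaster argued that the large driving force from forming dinitrogen should lower the barrier and that the donor should lower it further. The forecaster concluded that a step this strongly exothermic should have an early transition state.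

Now for the calculation. For all the numbers that come, energies are given in electronic energy at B3LYP-D3(BJ)/def2-SVP in the gas phase, unless something else is named, and a barrier is counted from the minimum at the reactant end of the path. For the bonds, the charges are IAO charges and the bond orders are of Wiberg's kind, in the IAO basis.

Walk along the path from the reactant end. The two carbon-nitrogen bonds in the ring are what to watch, and at 4% of the stretch of the path in which the bonds change the electronic energy at B3LYP-D3(BJ)/def2-SVP in the gas phase is 3.6 kcal/mol above the minimum at the reactant end of the path, with C1-N5 at 1.56 Å (bond order 0.89), C2-N7 at 1.61 Å (0.87).

Where does the transition state lie? The transition state lies at 28% of the stretch of the path in which the bonds change. How high is the climb to that point? The calculation finds a barrier in electronic energy above the minimum at the reactant end of the path at B3LYP-D3(BJ)/def2-SVP in the gas phase that comes to 10.2 kcal/mol. Alongside it stands a barrier in electronic energy above the minimum at the reactant end of the path at ωB97M-V/def2-TZVP//B3LYP-D3(BJ)/def2-SVP in the gas phase that comes to 13.9 kcal/mol. On the height of the climb, the blind forecast of 30.0 kcal/mol for the barrier in electronic energy above the minimum at the reactant end of the path at B3LYP-D3(BJ)/def2-SVP in the gas phase was 19.8 kcal/mol too high.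

The blind forecast that the transition state would be early holds: judged by how far the bond changes have come, the transition state is early.

Do the two carbon-nitrogen bonds go together or one after the other? For the two bonds that break, C1-N5 is half changed at 37% of the stretch of the path in which the bonds change, and C2-N7 is half changed at 34% of that stretch. As to the sequence, the blind forecast that C2-N7 would change before C1-N5 along the path stays open: the calculation does not settle it.

Past the top, the same pair of bonds is again the place to look, and at 76% of the stretch of the path in which the bonds change the electronic energy at B3LYP-D3(BJ)/def2-SVP in the gas phase is 13.4 kcal/mol below the minimum at the reactant end of the path, with C1-N5 at 2.29 Å (bond order 0.11), C2-N7 at 2.34 Å (0.11).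

Still, the point at 76% of that stretch is not the path's end: its energy stands 21.3 kcal/mol above the minimum at the product end of the path. The step as a whole has a reaction energy in electronic energy between the minima at the two ends of the path at B3LYP-D3(BJ)/def2-SVP in the gas phase that comes to -34.7 kcal/mol.

The blind forecast that the path would run in one stage holds: along the path the bonds change in one stage.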